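Start with the groups around the reacting atoms in `COC/[N:8]=[C:5](C)/[CH:3]=[C:6](/C)[O:2][C:1](C)=O>>COC[N:8](/[C:5](C)=[CH:3]\[C:6](C)=[O:2])[C:1](C)=O`. What do you see on the left? N8 carries a methoxymethyl group and is double-bonded to C5, which bears a methyl group. C3 carries one hydrogen and links C5 to C6, which bears a second methyl group and O2. O2 holds the acetyl group through C1, and C1 carries a methyl group and a carbonyl oxygen.

Now compare the right-hand side. N8-C1 forms and O2-C1 breaks. C5-C3 rises to a double bond, and so does C6-O2, while N8-C5 and C3-C6 each drop to a single bond. The step drawn here, read from left to right, is a 1,5-shift of an acyl group from oxygen to nitrogen.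

What would you expect from the structures alone? The forecaster reasoned that nitrogen would reach C1 through a cyclic arrangement. It expected one passage with no discrete intermediate. The forecaster judged C1 to be an ordinary ester carbonyl. A neutral transfer with no base or proton shuttle should still cost energy, and the cyclic arrangement should limit that cost. The forecaster reasoned that trading an enol ester and an imine for a ketone and an amide should pay off. It expected a step that runs downhill, with the conjugation kept in the product.

So how high is the barrier? What follows is electronic energy at ωB97M-V/def2-TZVP on geometries from B3LYP-D3(BJ)/def2-SVP in the gas phase wherever nothing else is named, with each barrier counted from the reactant at its lowest located minimum. For this saddle point the calculation finds a barrier in electronic energy above the reactant at its lowest located minimum at ωB97M-V/def2-TZVP//B3LYP-D3(BJ)/def2-SVP in the gas phase that comes to 7.0 kcal/mol. The blind forecast of 27.0 kcal/mol for the barrier in electronic energy above the reactant at its lowest located minimum at ωB97M-V/def2-TZVP//B3LYP-D3(BJ)/def2-SVP in the gas phase lies 20.0 kcal/mol over the calculated value.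

Now walk through the kinds of energy, starting from that bare electronic figure. Zero-point energy is the vibrational energy that a molecule keeps even at absolute zero. Include it and you have a barrier in electronic energy with zero-point energy above the reactant at its lowest located minimum at ωB97M-V/def2-TZVP//B3LYP-D3(BJ)/def2-SVP in the gas phase that comes to 7.1 kcal/mol. Enthalpy comes next, with a barrier in enthalpy above the reactant at its lowest located minimum at ωB97M-V/def2-TZVP//B3LYP-D3(BJ)/def2-SVP in the gas phase that comes to 6.3 kcal/mol. What about free energy? The harmonic treatment yields a barrier in free energy (harmonic, 1 atm) above the reactant at its lowest located minimum at ωB97M-V/def2-TZVP//B3LYP-D3(BJ)/def2-SVP in the gas phase that comes to 8.6 kcal/mol. Handle the low modes after Grimme and you reach a barrier in free energy (low modes after Grimme, 1 atm) above the reactant at its lowest located minimum at ωB97M-V/def2-TZVP//B3LYP-D3(BJ)/def2-SVP in the gas phase that comes to 8.1 kcal/mol. Then comes the standard state, where the harmonic treatment yields a barrier in free energy (harmonic, 1 M) above the reactant at its lowest located minimum at ωB97M-V/def2-TZVP//B3LYP-D3(BJ)/def2-SVP in the gas phase that comes to 8.6 kcal/mol. The Grimme treatment there yields a barrier in free energy (low modes after Grimme, 1 M) above the reactant at its lowest located minimum at ωB97M-V/def2-TZVP//B3LYP-D3(BJ)/def2-SVP in the gas phase that comes to 8.1 kcal/mol.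

Where does the count start? Back in bare electronic energy, a second zero gives a barrier in electronic energy above the minimum at the reactant end of the path at ωB97M-V/def2-TZVP//B3LYP-D3(BJ)/def2-SVP in the gas phase that comes to 7.0 kcal/mol.

And where does the step lead? The path ends with a -11.2 kcal/mol reaction energy in electronic energy between the minima at the two ends of the path at ωB97M-V/def2-TZVP//B3LYP-D3(BJ)/def2-SVP in the gas phase. The geometry method gives a -11.3 kcal/mol reaction energy in electronic energy between the minima at the two ends of the path at B3LYP-D3(BJ)/def2-SVP in the gas phase. The relaxed molecules give a -12.2 kcal/mol reaction energy in electronic energy between the separate, relaxed molecules of the two sides at ωB97M-V/def2-TZVP//B3LYP-D3(BJ)/def2-SVP in the gas phase. The blind forecast of -12.0 kcal/mol for the reaction energy in electronic energy between the separate, relaxed molecules of the two sides at ωB97M-V/def2-TZVP//B3LYP-D3(BJ)/def2-SVP in the gas phase lies 0.2 kcal/mol over the calculated value and counts as a hit.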